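Start with the drawing: `C/[N+:3]([CH2-:9])=[CH:7]/[C:1](C)=O.COC[C:8]#[CH:6]>>COC[C:8]1=[CH:6][CH2:9][N:3](C)[C@H:7]1[C:1](C)=O`. On the left, N3 carries a methyl group and stands between two carbons: C9, a bare methylene end, and C7, which bears the acetyl group through C1. The other molecule, `[CH:6]#[C:8]COC`, is a terminal alkyne with a methoxymethyl group on C8 and a hydrogen on C6. Two bonds form, C7-C8 and C9-C6, and a five-membered ring closes. The second reaction uses the same alkyne and makes one change: `C=C/[CH:7]=[N+:3](\[CH2-:9])C` has a vinyl group on C7 in place of the acetyl group. The group that varies sits directly on C7, an atom that gains a bond.

From these structures the forecaster reasoned that the alkyne would be essentially unactivated. It expected the filled orbital of the ylide and the empty orbital of the alkyne to govern the reaction. The forecaster expected the acetyl group to pull electron density out of the ylide and to lower that filled orbital. It reasoned that the acetyl member would lose part of a push-pull stabilization as C7 pyramidalized. Both effects should raise the barrier. The forecaster expected the vinyl group to raise the filled orbital. The forecaster concluded that the vinyl member would have the lower barrier and guessed a size for the gap.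

The level is ωB97M-V/def2-TZVP//B3LYP-D3(BJ)/def2-SVP in the gas phase, the energies are given in electronic energy and a barrier is counted from the separated molecules, unless something else is named. The blind forecast that the vinyl member would have the lower barrier holds: the barrier in electronic energy above the separated molecules at ωB97M-V/def2-TZVP//B3LYP-D3(BJ)/def2-SVP in the gas phase for the vinyl member, -1.0 kcal/mol, is lower than that for the acetyl member, 4.6 kcal/mol. For the size of the gap, the blind forecast of 2.5 kcal/mol for the gap by which the vinyl member would lie below the other, both barriers taken in electronic energy above the separated molecules at ωB97M-V/def2-TZVP//B3LYP-D3(BJ)/def2-SVP in the gas phase, came out 3.1 kcal/mol too small. In the calculation, the barrier in electronic energy above the separated molecules at ωB97M-V/def2-TZVP//B3LYP-D3(BJ)/def2-SVP in the gas phase of the acetyl member lies 5.6 kcal/mol above that of the vinyl member.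

Now to the two transition states. The bond orders are of Wiberg's kind, in the IAO basis and the charges are IAO charges, at B3LYP-D3(BJ)/def2-SVP. The transition state is early in both members. The varied group stands on C7. The next bond to ask about is C7-C8. C7-C8 at the transition state of the vinyl member, 2.65 Å, is longer than that bond at the transition state of the acetyl member, 2.59 Å. The other new bond, C9-C6, forms at the methylene end. C9-C6 at the transition state of the vinyl member, 2.34 Å, is longer than that bond at the transition state of the acetyl member, 2.25 Å. Taking one member at a time, C9-C6 at the transition state of the acetyl member, 2.25 Å, is shorter than C7-C8, 2.59 Å, and C9-C6 at the transition state of the vinyl member, 2.34 Å, is shorter than C7-C8, 2.65 Å.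

The charges on C7, C8, C9 and C6 come next. At the carbon that carries the varied group, the charge on C7 at the transition state of the acetyl member, -0.20 e, is more negative than that at the transition state of the vinyl member, -0.14 e. At its new neighbour, the charge on C8 at the transition state of the vinyl member, -0.09 e, is more negative than that at the transition state of the acetyl member, -0.06 e. At the methylene end, the charge on C9 at the transition state of the acetyl member, -0.20 e, is more positive than that at the transition state of the vinyl member, -0.27 e, and at the alkyne's terminal carbon, the charge on C6 at the transition state of the vinyl member, -0.25 e, and that at the transition state of the acetyl member, -0.25 e, are about the same.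

Where each step ends is the next question, and the reaction energy in electronic energy between the separate, relaxed molecules of the two sides at ωB97M-V/def2-TZVP//B3LYP-D3(BJ)/def2-SVP in the gas phase for the acetyl member, -73.2 kcal/mol, is higher than that for the vinyl member, -83.5 kcal/mol. Does the C7-C8 distance at the transition state go along with the barrier here?

In this pair the lower barrier in electronic energy above the separated molecules at ωB97M-V/def2-TZVP//B3LYP-D3(BJ)/def2-SVP in the gas phase goes with the longer C7-C8 distance at the transition state.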